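Which of the numbers I keep seeing for this step is the barrier?

Let us start from the drawing: `C1CC1[N+:6](=[CH2:5])[O-:2].CC/[CH:3]=[N:8]/C>>CC[C@@H:3]1[CH2:5][N:6](C2CC2)[O:2][N:8]1C`. The molecule on the left carries a methylene end, C5, on the nitrogen N6. That nitrogen has the positive formal charge and also bears a cyclopropyl group and the oxygen O2, which has the negative formal charge. The molecule on the right has a double bond between C3 and N8, with an ethyl group and a hydrogen on C3 and a methyl group on N8. Two bonds form, C5-C3 and O2-N8. C5-N6 drops to a single bond, and C3-N8 drops to a single bond as well.

As drawn, from left to right, this step is a 1,3-dipolar cycloaddition of a nitrone to an imine. This way round is one of two ways in which these two partners could add; calculation alone does not settle which way such partners take in an experiment.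

The transition state we follow has the endo shape, with the ethyl group on C3 pointing to the side of N6. Your question about it has three parts. How high is this saddle point? What becomes of that height as we go from one kind of energy to the next? And what becomes of it when the same geometries are taken to other levels?

One convention first, to give every number a home: unless something else is named, an energy here is an electronic energy at ωB97M-V/def2-TZVP on geometries from B3LYP-D3(BJ)/def2-SVP in the gas phase and a barrier is counted from the separated molecules. On that footing the step has a 22.8 kcal/mol barrier at ωB97M-V/def2-TZVP//B3LYP-D3(BJ)/def2-SVP in the gas phase, in electronic energy, above the separated molecules.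

Now let us walk through the kinds of energy, starting from that bare value. Zero-point energy is the vibrational energy that a molecule keeps even in its lowest vibrational state. With that term included, the step shows a 24.6 kcal/mol barrier at ωB97M-V/def2-TZVP//B3LYP-D3(BJ)/def2-SVP in the gas phase, in electronic energy with zero-point energy, above the separated molecules. Enthalpy is the next kind along, and there the saddle point has a 23.9 kcal/mol barrier at ωB97M-V/def2-TZVP//B3LYP-D3(BJ)/def2-SVP in the gas phase, in enthalpy, above the separated molecules. Free energy comes next, with a 37.7 kcal/mol barrier at ωB97M-V/def2-TZVP//B3LYP-D3(BJ)/def2-SVP in the gas phase, in free energy (harmonic, 1 atm), above the separated molecules. The treatment of the low modes is a further choice, and it gives a 38.1 kcal/mol barrier at ωB97M-V/def2-TZVP//B3LYP-D3(BJ)/def2-SVP in the gas phase, in free energy (low modes after Grimme, 1 atm), above the separated molecules. The standard state is the final choice, giving a 35.8 kcal/mol barrier at ωB97M-V/def2-TZVP//B3LYP-D3(BJ)/def2-SVP in the gas phase, in free energy (harmonic, 1 M), above the separated molecules and a 36.2 kcal/mol barrier at ωB97M-V/def2-TZVP//B3LYP-D3(BJ)/def2-SVP in the gas phase, in free energy (low modes after Grimme, 1 M), above the separated molecules.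

Now keep the geometries as they are and change only the method that prices them. The barrier in electronic energy above the separated molecules in the gas phase, always with the saddle point and the minima on both sides as optimised at B3LYP-D3(BJ)/def2-SVP, comes to 16.2 kcal/mol at B3LYP-D3(BJ)/def2-SVP, 23.5 kcal/mol at B3LYP/6-31G(d), 17.8 kcal/mol at ωB97X-D/def2-SVP, 22.8 kcal/mol at ωB97X-D/def2-TZVP and 22.8 kcal/mol at ωB97M-V/def2-TZVP. Each of these can also be read as a step away from the level of the geometries themselves. Beginning with the first alternative, in electronic energy in the gas phase, the change from B3LYP-D3(BJ)/def2-SVP to B3LYP/6-31G(d)//B3LYP-D3(BJ)/def2-SVP raises the barrier, counted from the separated molecules, by 7.3 kcal/mol. Next, in electronic energy in the gas phase, the change from B3LYP-D3(BJ)/def2-SVP to ωB97X-D/def2-SVP//B3LYP-D3(BJ)/def2-SVP raises the barrier, counted from the separated molecules, by 1.6 kcal/mol. And finally, in electronic energy in the gas phase, the change from B3LYP-D3(BJ)/def2-SVP to ωB97X-D/def2-TZVP//B3LYP-D3(BJ)/def2-SVP raises the barrier, counted from the separated molecules, by 6.6 kcal/mol.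

One question remains: where does the step lead once it has passed the saddle point? The path has a reaction energy of 11.7 kcal/mol at B3LYP-D3(BJ)/def2-SVP in the gas phase, in electronic energy, between the minima at the two ends of the path. The step closes with a reaction energy of 7.0 kcal/mol at ωB97M-V/def2-TZVP//B3LYP-D3(BJ)/def2-SVP in the gas phase, in electronic energy, between the minima at the two ends of the path.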